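`COc1ccc(/[C:6]([CH3:8])=[CH:2]/[C:4](C)=[O:1])cc1`

H8-O1 has to be made and H8-C8 has to be broken in `COc1ccc(/[C:6]([CH3:8])=[CH:2]/[C:4](C)=[O:1])cc1>>COc1ccc([C:6](=[CH2:8])/[CH:2]=[C:4](/C)[OH:1])cc1`. The step drawn here, read from left to right, is a [1,5] sigmatropic shift of hydrogen from a methyl group, cis to the carbonyl group, to the oxygen of an enone or enal, giving a dienol. The reactant is an open-chain enone. C4 carries the carbonyl oxygen O1 and a methyl group, and it is joined to C2, which bears one hydrogen. C2 is double-bonded to C6. C6 carries the methyl carbon C8 and a para-methoxyphenyl group, and that group stands trans to C4 across C6-C2. H8 is one of the three hydrogens on C8. In the product, the former H8 is bonded to O1, which is now a hydroxyl oxygen. C4-O1 drops to a single bond and C2-C4 rises to a double bond. C8-C6 rises to a double bond, which makes C8 a methylene end with two hydrogens, and C6-C2 drops to a single bond. Across the new C2-C4 double bond, O1 stands cis to C6. In the steps of this class one molecule passes through the saddle point; either barrier is a height above the reactant at its lowest located minimum; energies, harmonic frequencies and geometries are from B3LYP-D3(BJ)/def2-SVP, gas phase. The zero-point energy is the vibrational energy left at absolute zero; the saddle point's share less the starting point's is added to the electronic barrier. This step has an electronic barrier of 26.0 kcal/mol; with zero-point energy it stands at 23.3 kcal/mol: a correction of -2.7 kcal/mol. Over 225 counted steps of the class: a median correction of -2.6 kcal/mol, -2.8 kcal/mol to -2.5 kcal/mol for four in five; this step's correction lies inside that range. The rule to carry over: electronic barrier less 2.6 kcal/mol gives the barrier with zero-point energy, within 0.2 kcal/mol for at least four in five counted steps. Applied here the rule yields 23.4 kcal/mol, the calculation 23.3 kcal/mol; that leaves 0.1 kcal/mol, which is inside the margin.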